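How close can somebody get to this transition state with nothing but the structures to go on?

Let us take it patiently, starting from what the forecaster could see and what it could not. In front of it lay the structures, the bonds that change, the level and the medium. No number of the calculation lay there. The step as drawn is `CC(C)C[C:2]#[N+:4][S-:3].CS[CH:5]=[CH2:1]>>CS[C@@H:5]1[S:3][N:4]=[C:2](CC(C)C)[CH2:1]1`. As drawn, from left to right, this step is a 1,3-dipolar cycloaddition of a nitrile sulfide to an alkene. Partner A is `CC(C)C[C:2]#[N+:4][S-:3]`, which bears C2, S3 and N4, and partner B is `[CH2:1]=[CH:5]SC`, which bears C1 and C5.

Read the drawing slowly. In partner A, C2 carries the isobutyl group and is triple-bonded to N4, and N4 carries S3. In partner B, C5 carries the methylthio group and is double-bonded to C1, a methylene end. Two new bonds form, C2-C1 and S3-C5, while C2-N4 drops to a double bond and C1-C5 drops to a single bond. The product holds a five-membered ring with sulfur and nitrogen side by side.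

Here is what the forecaster reasoned. The forecaster reasoned that the methylthio group would make C1 the nucleophilic end of the alkene. It reasoned that C2 would be the electrophilic end of the dipole. The forecaster concluded that C2-C1 should carry the main donor-acceptor interaction. It expected S3-C5 to stay the longer contact because sulfur should form long bonds. The forecaster argued that a reactive, short-lived dipole would have a small energy gap to this alkene. It expected the sulfur group to keep the barrier down. The forecaster pictured an early, reactant-like transition state. The forecaster concluded with a figure for the barrier and a length for each forming bond.

Now to what the calculation does with the same molecules. The transition state it locates has a single imaginary frequency of 333i cm-1, and along the path the bonds change in one stage.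

How high does that point stand? Energies are given in electronic energy at ωB97M-V/def2-TZVP//B3LYP-D3(BJ)/def2-SVP in the gas phase, unless something else is named, and a barrier is counted from the separated molecules. The calculation arrives at a barrier in electronic energy above the separated molecules at ωB97M-V/def2-TZVP//B3LYP-D3(BJ)/def2-SVP in the gas phase that comes to 7.4 kcal/mol. The blind forecast of 9.0 kcal/mol for the barrier in electronic energy above the separated molecules at ωB97M-V/def2-TZVP//B3LYP-D3(BJ)/def2-SVP in the gas phase came out 1.6 kcal/mol too high, which counts as a hit.

What goes into that height? The electronic distortion energy of partner B at B3LYP-D3(BJ)/def2-SVP in the gas phase, 4.2 kcal/mol, is smaller than that of partner A, 14.6 kcal/mol. Facing that cost stands an electronic interaction energy of -18.1 kcal/mol between the two distorted partners at the transition state at B3LYP-D3(BJ)/def2-SVP in the gas phase. The frontier orbitals of the separate partners come next: the gap from the HOMO of partner A to the LUMO of partner B at B3LYP-D3(BJ)/def2-SVP, 5.7 eV, and the gap from the HOMO of partner B to the LUMO of partner A at B3LYP-D3(BJ)/def2-SVP, 5.6 eV, are about the same.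

Now the two contacts themselves. The optimised structure has C2-C1 measuring 2.15 Å at the transition state; the forecast of 2.20 Å for C2-C1 came out 0.05 Å too long, which counts as a hit. Turning to the sulfur end, the saddle point shows S3-C5 measuring 2.98 Å. The forecast of 2.70 Å for S3-C5 came out 0.28 Å too short.

The closed ring has C2-C1 measuring 1.52 Å at the product end of the path and S3-C5 measuring 1.86 Å. The whole step comes to a reaction energy of -51.0 kcal/mol in electronic energy between the separate, relaxed molecules of the two sides at ωB97M-V/def2-TZVP//B3LYP-D3(BJ)/def2-SVP in the gas phase.

How far have the bonds come at the transition state? Charges are IAO charges and bond orders are Wiberg bond orders in the IAO basis, at B3LYP-D3(BJ)/def2-SVP. The two forming bonds stand at a C2-C1 bond order of 0.33 at the transition state and an S3-C5 bond order of 0.20. Beside them the calculation has a C2-N4 bond order of 2.18 and a C1-C5 bond order of 1.59. C2-C1 has covered 33% of the way to its product bond order, and S3-C5 has covered 21% of the way to its product bond order. The two forming bonds have made 27% of their change in bond order on average. The blind forecast that the transition state would be early holds: the transition state is early.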